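Pair notes, drawings before anything else. `OC([CH:6]=[O:5])[CH2:3][CH2:11][OH:2]` is where the first reaction starts, and `C[O:9][CH2:8][C:1](C)(N)[N:10]=O` is where the second reaction starts.

The one with the aldehyde is a chain of four carbons. At one end sits the aldehyde carbon C6, double-bonded to O5. Next to it comes an unlabelled carbon with a hydroxyl group of its own, then two methylene carbons, C3 and C11, and at the other end O2 with its hydrogen H2, a primary alcohol. The other one is branched. C1 carries four groups and no hydrogen: a methyl group, an amino group, a nitroso group through N10, and a methoxymethyl arm in which C8 is the methylene carbon and O9 the ether oxygen with a methyl group of its own.

Whole drawings next: `OC([CH:6]=[O:5])[CH2:3][CH2:11][OH:2]>>OC1[CH:6]([OH:5])[CH2:3]1.[O:2]=[CH2:11]` for the first reaction, `C[O:9][CH2:8][C:1](C)(N)[N:10]=O>>C[C:1](N)=[CH2:8].C[O:9][N:10]=O` for the second reaction.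

Going along the arrow of the chain, two bonds form and two break. C3-C6 forms and O5-H2 forms; C11-C3 breaks and O2-H2 breaks. C6-O5 drops to a single bond, and C11-O2 rises to a double bond. So C3 swaps one carbon neighbour, C11, for another, C6, and H2 changes oxygen, from O2 to O5. A three-membered ring closes from C3, C6 and the unlabelled carbon. That ring is new, and it bears two hydroxyl groups on neighbouring carbons: the old one on the unlabelled carbon, untouched, and a new one made of O5 and H2 on C6. The other molecule at the end is formaldehyde: O2 and C11, cut off the chain, C11 still with its two hydrogens. A carbonyl group stands at both ends of the arrow, on C6 at the start and on C11 at the finish. Walking round the reacting atoms C3, C6, O5, H2, O2 and C11 gives a ring of six atoms at the transition state. Bonds to hydrogen, counted off the drawing: eight on the left, six to carbon and two to oxygen; eight on the right, six on the ring product and two on formaldehyde.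

Now the branched molecule. Along its arrow one bond forms and two break. O9-N10 forms; C1-N10 breaks and C8-O9 breaks. C1-C8 rises to a double bond. N10 swaps its carbon partner C1 for the ether oxygen O9, and O9 keeps its methyl group and parts from C8. Two molecules stand at the end. One is an enamine: C1 and C8 joined by the double bond, C1 still with its methyl and amino groups, C8 a terminal methylene. The other is methyl nitrite: O9 sits between its methyl group and N10, and N10 keeps its double bond to the nitroso oxygen. No ring appears in either product. Walking round C1, C8, O9 and N10 gives a ring of four atoms at the transition state. Bonds to hydrogen number ten on the left, eight to carbon and two to nitrogen, and ten on the right, seven on the enamine and three on methyl nitrite. All of them sit on the same atoms at both ends of the arrow.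

Where are they alike? Both left sides are one neutral acyclic molecule, and both right sides are two neutral molecules. Both end with a double bond in a place that had none at the start, carbon to oxygen in the first reaction and carbon to carbon in the second reaction. The bonds that break are of different kinds: one between two carbons and one between oxygen and hydrogen in the first reaction, one between carbon and nitrogen and one between carbon and oxygen in the second reaction. Atoms differ as well: the first reaction has four carbons and three oxygens, the second reaction four carbons, two oxygens and two nitrogens. A ring survives into a product only in the first reaction. Groups with no part in the change are present on both sides: the secondary hydroxyl group in the first reaction, the amino group and the two methyl groups in the second reaction.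

Set next to each other, one or more of the bonds that form or break in the first reaction end at a hydrogen atom, in the second reaction none does; both start from one molecule and end as more than one; the two are paired because their electronic barriers lie within 5.0 kcal/mol, their heavy atoms within three, they share no molecule and are not of one class.

Each barrier is counted from the minimum at the reactant end of the path; all stand at ωB97M-V/def2-TZVP on geometries from B3LYP-D3(BJ)/def2-SVP in the gas phase. Temperature 298.15 K; zero-point and thermal terms from a frequency calculation at B3LYP-D3(BJ)/def2-SVP.

For the first reaction, in kcal/mol: 64.9 in electronic energy, 60.1 with zero-point energy, 60.0 as an enthalpy, 60.3 as a free energy (harmonic, 1 atm), 60.2 as a free energy (low modes after Grimme, 1 M).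

For the second reaction, in kcal/mol: 64.2 in electronic energy, 61.1 with zero-point energy, 61.3 as an enthalpy, 61.0 as a free energy (harmonic, 1 atm), 60.9 as a free energy (low modes after Grimme, 1 M).

Back at the drawings, the chain with its aldehyde and the branched carbon with its nitroso group each stand as a single molecule on the left of the arrow. A move of the standard state from 1 atm to 1 M changes neither free-energy barrier: one species goes in and one saddle point comes out in each reaction. The low modes' treatment after Grimme moves the first reaction's barrier by -0.1 and the second's by -0.1 kcal/mol in the last step, apart from the standard state.

The two barriers lie within 1.0 kcal/mol of each other at both ends of the series, in electronic energy and in free energy (low modes after Grimme, 1 M). Zero-point energy gives -1.7, the step to enthalpy -0.3, the step to free energy +0.6 and the last step 0.0 kcal/mol to the first reaction's barrier less the second's: in sum -1.4 kcal/mol, from +0.7 kcal/mol in electronic energy to -0.7 kcal/mol in free energy (low modes after Grimme, 1 M); a plus raises the first reaction's barrier against the second's. Of the four steps zero-point energy moves the gap most; among pairs of this kind (a hydrogen at the changing bonds in one reaction alone; both from one molecule to more than one) drawn as this one is, computed alike, in which one step leads at all, it is that step in 81 of every 100; zero-point energy and the step to free energy pull against each other. Adding zero-point energy moves the first reaction's barrier by -4.8 and the second reaction's by -3.1 kcal/mol: the first reaction's step is the lower by 1.7 kcal/mol.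

O2-H2, the bond that breaks here, sits in the hydroxyl group on C11, at the other end of the chain from the aldehyde. In the calculation, above 2,500 cm-1 the first reaction has eight modes in the reactant and seven at the saddle point, the second ten and ten; in both the first count equals the number of bonds to hydrogen atoms; in the first reaction one bond to hydrogen breaks, O2-H2, and one such mode is missing at the saddle point; in the second reaction none breaks and none is missing. Split into stretches of bonds to hydrogen and everything else, the first reaction's zero-point step has -4.5 from the modes above 2,500 cm-1 and -0.3 kcal/mol from all other modes together, the second's 0.0 and -3.1 kcal/mol: the part of the modes above 2,500 cm-1 is the lower in the first reaction, by 4.5 kcal/mol.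

A hydrogen passes from one oxygen to another in the chain of the first reaction, and every bond to hydrogen in the second reaction remains in place: in this pair, as in 82 of 100 of its kind, the lower zero-point step is that of the reaction with a hydrogen among the atoms whose bonds form or break; here every pair of the kind is counted, whichever step leads, and only the two zero-point steps are compared. Stretches of bonds to hydrogen make up the modes above 2,500 cm-1; the first reaction's saddle point has one such stretch fewer than the reactant, that of the bond to hydrogen that breaks, and that stretch's zero-point energy comes off the barrier; all other modes together take back 2.8 kcal/mol of the 4.5 kcal/mol that the modes above 2,500 cm-1 put between the two zero-point steps.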